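Let us start with what the drawing shows. The diene `[CH2:7]=[CH:5]/[CH:1]=[CH:8]/F` carries a fluorine on C8, one of its two terminal carbons, while the other terminus, C7, is a plain methylene end. Between them sit C1 and C5. The partner `[CH2:3]=[CH:6]C(=O)NC` has the N-methyl amide group on C6, and C3 is its unsubstituted methylene end. With labels the whole step is `F/[CH:8]=[CH:1]/[CH:5]=[CH2:7].CNC(=O)[CH:6]=[CH2:3]>>CNC(=O)[C@H:6]1[CH2:7][CH:5]=[CH:1][C@H:8](F)[CH2:3]1`.

We read off which bonds have to change. C7-C6 forms and C8-C3 forms, so the fluorine-bearing carbon joins the methylene end of the alkene and the amide-bearing carbon joins the methylene end of the diene. C5-C1 rises to a double bond. C7-C5 drops to a single bond, C1-C8 drops to a single bond, and C6-C3 drops to a single bond. The product `CNC(=O)[C@H:6]1[CH2:7][CH:5]=[CH:1][C@H:8](F)[CH2:3]1` is a cyclohexene with two stereocentres, C6 and C8.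

At the saddle point the reacting atoms form a ring of six atoms, the diene is s-cis and the approach is exo.

Now we need energies, and a convention for them: the level is B3LYP-D3(BJ)/def2-SVP in the gas phase and the energies are given in electronic energy, unless something else is named; a barrier is counted from the separated molecules. The saddle point and the minima on both sides were optimised there, and every further level is a single point on those geometries. How high is the barrier at each level? By how much does each differ from the geometry's own level, and in which direction?

For the barriers we find that on the geometries optimised at B3LYP-D3(BJ)/def2-SVP, the saddle point's and those of the minima on both sides, the barrier in electronic energy above the separated molecules in the gas phase comes to 10.5 kcal/mol at B3LYP-D3(BJ)/def2-SVP, 15.7 kcal/mol at M06-2X/def2-TZVP, 8.6 kcal/mol at PBE0-D3(BJ)/def2-SVP, 11.5 kcal/mol at PBE0-D3(BJ)/def2-TZVP and 16.9 kcal/mol at ωB97M-V/def2-TZVP.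

Next the energy of reaction, level by level. At the geometry's own level we have a reaction energy of -47.5 kcal/mol in electronic energy between the separate, relaxed molecules of the two sides at B3LYP-D3(BJ)/def2-SVP in the gas phase. Then comes a reaction energy of -47.3 kcal/mol in electronic energy between the separate, relaxed molecules of the two sides at M06-2X/def2-TZVP//B3LYP-D3(BJ)/def2-SVP in the gas phase. The third entry on our board is a reaction energy of -57.1 kcal/mol in electronic energy between the separate, relaxed molecules of the two sides at PBE0-D3(BJ)/def2-SVP//B3LYP-D3(BJ)/def2-SVP in the gas phase. Beside it we write a reaction energy of -51.9 kcal/mol in electronic energy between the separate, relaxed molecules of the two sides at PBE0-D3(BJ)/def2-TZVP//B3LYP-D3(BJ)/def2-SVP in the gas phase. The fifth entry is a reaction energy of -49.6 kcal/mol in electronic energy between the separate, relaxed molecules of the two sides at ωB97M-V/def2-TZVP//B3LYP-D3(BJ)/def2-SVP in the gas phase.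

Now the shifts of the barrier, in the same order of levels. In electronic energy in the gas phase, the change from B3LYP-D3(BJ)/def2-SVP to M06-2X/def2-TZVP//B3LYP-D3(BJ)/def2-SVP raises the barrier, counted from the separated molecules, by 5.2 kcal/mol. In electronic energy in the gas phase, the change from B3LYP-D3(BJ)/def2-SVP to PBE0-D3(BJ)/def2-SVP//B3LYP-D3(BJ)/def2-SVP lowers the barrier, counted from the separated molecules, by 1.9 kcal/mol. In electronic energy in the gas phase, the change from B3LYP-D3(BJ)/def2-SVP to PBE0-D3(BJ)/def2-TZVP//B3LYP-D3(BJ)/def2-SVP moves the barrier, counted from the separated molecules, by 1.0 kcal/mol, which counts as about the same. In electronic energy in the gas phase, the change from B3LYP-D3(BJ)/def2-SVP to ωB97M-V/def2-TZVP//B3LYP-D3(BJ)/def2-SVP raises the barrier, counted from the separated molecules, by 6.5 kcal/mol.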